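On the left of `COC(OC)[C@H:6]([CH:2]=[CH2:8])[O:1][C:3](OC)=[CH2:4]>>COC(OC)/[CH:6]=[CH:2]/[CH2:8][CH2:4][C:3](OC)=[O:1]`, C6 carries O1, a vinyl group made of C2 and C8, and a carbon with two methoxy groups. On the other side of O1, C3 carries a methoxy group and the methylene end C4. Reading across the arrow, C4-C8 forms and O1-C6 breaks. C3-O1 rises to a double bond and C4-C3 drops to a single bond, which leaves C3 as the carbon of a methyl ester. C6-C2 rises to a double bond and C2-C8 drops to a single bond. The carbon with the two methoxy groups stays on C6 throughout.

As drawn, from left to right, this step is a Claisen-type [3,3]-sigmatropic rearrangement of an allyl vinyl or allyl aryl ether, sulfide or amine.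

The saddle point and the minima on both sides were optimised at B3LYP-D3(BJ)/def2-SVP in the gas phase, and the other levels are single points on those structures. In the calculation, the reacting atoms at the saddle point form a ring of six atoms, in a chair.

Anyone planning to use this step has two open questions. How high is the barrier? And how far does that number differ from level to level?

The setting, unless another is named: electronic energy, B3LYP-D3(BJ)/def2-SVP, the gas phase, with a barrier measured from the reactant at its lowest located minimum.

What does a new basis set alone do? In the calculation, set against B3LYP-D3(BJ)/def2-SVP, B3LYP-D3(BJ)/def2-TZVP//B3LYP-D3(BJ)/def2-SVP lowers the barrier, counted from the reactant at its lowest located minimum, by 1.9 kcal/mol; both barriers are in electronic energy in the gas phase. And a new functional with the basis set kept? Set against B3LYP-D3(BJ)/def2-SVP, ωB97X-D/def2-SVP//B3LYP-D3(BJ)/def2-SVP raises the barrier, counted from the reactant at its lowest located minimum, by 6.0 kcal/mol; both barriers are in electronic energy in the gas phase. And with both changed? Set against B3LYP-D3(BJ)/def2-SVP, ωB97X-D/def2-TZVP//B3LYP-D3(BJ)/def2-SVP raises the barrier, counted from the reactant at its lowest located minimum, by 4.4 kcal/mol; both barriers are in electronic energy in the gas phase.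

What are the barriers themselves, taken in the same order? Level after level on the same structures (the saddle point and the minima on both sides, from B3LYP-D3(BJ)/def2-SVP), the barrier in electronic energy above the reactant at its lowest located minimum in the gas phase reads 17.9 kcal/mol at B3LYP-D3(BJ)/def2-SVP, 16.0 kcal/mol at B3LYP-D3(BJ)/def2-TZVP, 23.9 kcal/mol at ωB97X-D/def2-SVP and 22.3 kcal/mol at ωB97X-D/def2-TZVP.

Now the whole step, from reactant to product. The calculation places it at a reaction energy of -37.0 kcal/mol at B3LYP-D3(BJ)/def2-SVP in the gas phase, in electronic energy, between the reactant and the product, each at its lowest located minimum. A single point on the same structures brings a reaction energy of -38.0 kcal/mol at B3LYP-D3(BJ)/def2-TZVP//B3LYP-D3(BJ)/def2-SVP in the gas phase, in electronic energy, between the reactant and the product, each at its lowest located minimum. Another brings a reaction energy of -38.9 kcal/mol at ωB97X-D/def2-SVP//B3LYP-D3(BJ)/def2-SVP in the gas phase, in electronic energy, between the reactant and the product, each at its lowest located minimum. The last brings a reaction energy of -39.4 kcal/mol at ωB97X-D/def2-TZVP//B3LYP-D3(BJ)/def2-SVP in the gas phase, in electronic energy, between the reactant and the product, each at its lowest located minimum.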